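How high is the barrier of this step, and which number should I quote for it?

Let us begin with the drawing: `C[C:1](C)=[S+:2][O-:5].C[C:9]#[C:7]c1cc(F)cc(F)c1>>C[C:1]1(C)[S:2][O:5][C:7](c2cc(F)cc(F)c2)=[C:9]1C`. C1 carries two methyl groups and a double bond to S2, and S2, with the positive charge, carries O5, with the negative one. On the alkyne, C9 has a methyl group and C7 has a difluorophenyl ring. The step drawn here, read from left to right, is a 1,3-dipolar cycloaddition of a sulfine (a thiocarbonyl oxide) to an alkyne. So C1-C9 and O5-C7 are the new bonds, C1-S2 drops to a single bond, C9-C7 drops to a double bond, and C1, S2, O5, C7 and C9 end up in one ring.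

What would you predict from that alone? The forecaster reasoned that the difluorophenyl ring should make the alkyne a somewhat better electrophile toward the dipole. It expected that weak stabilization of the dipole by conjugation would keep the barrier from being very high. Poor overlap of a bent dipole with a linear alkyne should still stand in the way. For the end of the step, the forecaster reasoned that a strong carbon-carbon bond and a carbon-oxygen bond would repay the lost pi bonds. It expected the charge-separated sulfine to gain from being neutralized, and it expected the weak sulfur-oxygen bond in the ring to hold the energy release back. The forecaster concluded that the step should run downhill.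

Now to your number. Barriers are counted from the complex of the two partners; unless something else is named they are given in electronic energy, in the gas phase, at ωB97M-V/def2-TZVP//B3LYP-D3(BJ)/def2-SVP. The saddle point comes with a 30.5 kcal/mol barrier in electronic energy above the complex of the two partners at ωB97M-V/def2-TZVP//B3LYP-D3(BJ)/def2-SVP in the gas phase. The blind forecast of 22.0 kcal/mol for the barrier in electronic energy above the complex of the two partners at ωB97M-V/def2-TZVP//B3LYP-D3(BJ)/def2-SVP in the gas phase lies 8.5 kcal/mol under the calculated value.

What happens if the structures stay and the method changes? Keeping the structures of the saddle point and of the minima on both sides as B3LYP-D3(BJ)/def2-SVP gave them, the barrier in electronic energy above the complex of the two partners in the gas phase is 24.2 kcal/mol at B3LYP-D3(BJ)/def2-SVP, 22.7 kcal/mol at B3LYP-D3(BJ)/6-31G(d), 27.2 kcal/mol at PBE0-D3(BJ)/def2-TZVP, 28.2 kcal/mol at ωB97X-D/def2-SVP and 30.5 kcal/mol at ωB97M-V/def2-TZVP. Each of the other methods can also be set against the one that made the geometries. Going from B3LYP-D3(BJ)/def2-SVP to B3LYP-D3(BJ)/6-31G(d)//B3LYP-D3(BJ)/def2-SVP, in electronic energy in the gas phase, lowers the barrier, counted from the complex of the two partners, by 1.6 kcal/mol. Next, going from B3LYP-D3(BJ)/def2-SVP to PBE0-D3(BJ)/def2-TZVP//B3LYP-D3(BJ)/def2-SVP, in electronic energy in the gas phase, raises the barrier, counted from the complex of the two partners, by 3.0 kcal/mol. Last, going from B3LYP-D3(BJ)/def2-SVP to ωB97X-D/def2-SVP//B3LYP-D3(BJ)/def2-SVP, in electronic energy in the gas phase, raises the barrier, counted from the complex of the two partners, by 3.9 kcal/mol.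

That leaves the question of where the step leads. The ring closure ends with a -40.6 kcal/mol reaction energy in electronic energy between the minima at the two ends of the path at ωB97M-V/def2-TZVP//B3LYP-D3(BJ)/def2-SVP in the gas phase. The blind forecast of -36.0 kcal/mol for the reaction energy in electronic energy between the minima at the two ends of the path at ωB97M-V/def2-TZVP//B3LYP-D3(BJ)/def2-SVP in the gas phase lies 4.6 kcal/mol over the calculated value. The calculation also records a -46.5 kcal/mol reaction energy in electronic energy between the minima at the two ends of the path at B3LYP-D3(BJ)/def2-SVP in the gas phase.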